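`O=c1o[cH:7][cH:6][c:8](C(F)(F)F)[cH:3]1.CO[C:5]#[CH:4]>>CO[C:5]1=[CH:4][C@@H:3]2C(=O)O[C@H:7]1[CH:6]=[C:8]2C(F)(F)F`

`O=c1o[cH:7][cH:6][c:8](C(F)(F)F)[cH:3]1.[CH:4]#[CH:5]>>O=C1O[C@@H:7]2[CH:6]=[C:8](C(F)(F)F)[C@H:3]1[CH:4]=[CH:5]2`

The two reactions drawn here belong to one class: read from left to right, each is a Diels-Alder reaction of a 2-pyrone with an alkyne.

The single change between the two structures is the group on C5 of the alkyne: a methoxy group in the methoxy member, a hydrogen atom in the hydrogen member. C4 carries a hydrogen atom in both, and C4-C5 is drawn as a triple bond, which makes the alkyne methoxyethyne in the methoxy member and ethyne in the hydrogen member. The other partner is the same molecule in both members: a six-membered pyrone ring made up of the ring oxygen, the carbonyl carbon, C3, C8, C6 and C7. C3 stands next to the carbonyl carbon, C7 stands next to the ring oxygen, and C8 bears a trifluoromethyl group. The four carbons C3, C8, C6 and C7 make up the diene, with C3 and C7 as its ends. Two bonds form, C3-C4 and C7-C5, and no bond breaks as drawn. C5, the atom with the changed group, is one of the reacting atoms: it gains the bond to C7. In the ring, C3-C8 and C6-C7 drop to single bonds and C8-C6 rises to a double bond, while C4-C5 is drawn double in the products. Each product is a bicyclic lactone with C3 and C7 as bridgeheads, joined by three bridges of two atoms each: C4 and C5, C8 and C6, and the carbonyl carbon and the ring oxygen.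

Which barrier is the lower is said only for gaps over 1.0 kcal/mol; for either member a barrier is the height above the separated molecules; all barriers here are electronic energies in the gas phase; the geometries come from B3LYP-D3(BJ)/def2-SVP for both levels.

At B3LYP-D3(BJ)/def2-SVP, the methoxy member has a barrier of 16.6 kcal/mol and the hydrogen member one of 17.7 kcal/mol; between the two lies a gap of 1.1 kcal/mol, the methoxy member being the lower.

At B3LYP-D3(BJ)/def2-TZVP the barrier is 19.8 kcal/mol for the methoxy member and 20.7 kcal/mol for the hydrogen member; with 0.9 kcal/mol between the two, the barriers are too close to call.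

Between B3LYP-D3(BJ)/def2-SVP and B3LYP-D3(BJ)/def2-TZVP the two barriers move by +3.2 kcal/mol (the methoxy member) and +3.0 kcal/mol (the hydrogen member): the gap (the hydrogen member's barrier less the methoxy member's) goes from +1.1 kcal/mol to +0.9 kcal/mol and so moves by 0.2 kcal/mol.

Taking the counted pairs of the class together, 533 pairs of 315 reactions, by size, the median move is 3.7 kcal/mol for a barrier and 0.5 kcal/mol for a gap, and eight gaps of ten move by 1.0 kcal/mol or less; the order that is called at B3LYP-D3(BJ)/def2-SVP, in 344 pairs, stands at B3LYP-D3(BJ)/def2-TZVP in 296, is turned round in none and is too close to call in 48; this pair is one of those counted.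

Should a further pair of this class come up, what the gap is at B3LYP-D3(BJ)/def2-SVP serves as the estimate at B3LYP-D3(BJ)/def2-TZVP, and eight of ten stay within 1.0 kcal/mol of that; a barrier by itself moves by 3.7 kcal/mol in the median, at least twice as far as a gap (0.5 kcal/mol); none of these numbers says how accurate either level is.

With 0.2 kcal/mol, the move of this pair's gap lies within the allowance of 1.0 kcal/mol; and the order that is called at B3LYP-D3(BJ)/def2-SVP cannot be called at B3LYP-D3(BJ)/def2-TZVP.

How often such an estimate holds was counted on some computed cases of the class; for further cases it may hold less often.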